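Question: for the exchange of bromide at the methylene carbon of bromoacetonitrile, follow the reaction along its computed path and say where the transition state lies and how high the barrier is.

Answer. Start at the reactant end, where every bond is still as drawn. There are two species. One is a free bromide ion, `[Br-:3]`, which carries the negative charge and is bonded to nothing. The other is `N#C[CH2:4][Br:6]`, a methylene carbon C4 that holds a cyano group, two hydrogens and the bromine Br6. The whole reaction reads `[Br-:3].N#C[CH2:4][Br:6]>>N#C[CH2:4][Br:3].[Br-:6]`. On the product side the carbon skeleton is the same, the cyano group is untouched, and the two bromines have changed roles: Br3 is now attached to C4, and Br6 is the free anion. The product molecule `N#CCBr` has the same structure as the starting molecule, and only the atom labels tell them apart.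

Two bonds change in this one step. Br3-C4 forms. C4-Br6 breaks. Nothing else in the drawn structures is altered, so everything of interest happens at C4 and its two bromine neighbours.

That leaves these questions. How many stages does the path have? Where on it does the transition state stand? How high is the barrier? And how long are the two carbon-bromine contacts at chosen points on the way?

Two conventions are needed for what comes next. On bonding, the bond orders are of Wiberg's kind, in the IAO basis. On energies, energies are given in electronic energy at B3LYP-D3(BJ)/ma-def2-SVP (with p functions on hydrogen) in a conductor-like polarizable continuum model of acetonitrile, unless something else is named, and a barrier is counted from the complex of the two partners; the geometries were optimised in that medium too.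

As to the shape of the path, the path has a single stage. There is then one saddle point to locate, and no intermediate to describe.

Now walk along from the reactant side and look at C4 with one bromine on either hand. The thing to read is the distance from the incoming Br3 to C4, set against the distance from C4 to Br6, each with its bond order. In the calculation, at 27% of the stretch of the path in which the bonds change the electronic energy at B3LYP-D3(BJ)/ma-def2-SVP (with p functions on hydrogen) in a conductor-like polarizable continuum model of acetonitrile is 10.2 kcal/mol above the complex of the two partners, with Br3-C4 at 2.76 Å (bond order 0.19), C4-Br6 at 2.29 Å (0.70).

Next comes the top of the path. On its location, the transition state lies at 50% of the stretch of the path in which the bonds change. As to its character, judged by how far the bond changes have come, the transition state is central. The optimised saddle point gives a barrier in electronic energy above the complex of the two partners at B3LYP-D3(BJ)/ma-def2-SVP (with p functions on hydrogen) in a conductor-like polarizable continuum model of acetonitrile that comes to 13.9 kcal/mol. A single-point energy on the same geometries yields a barrier in electronic energy above the complex of the two partners at ωB97M-V/def2-TZVP//B3LYP-D3(BJ)/ma-def2-SVP (with p functions on hydrogen) in a conductor-like polarizable continuum model of acetonitrile that comes to 21.0 kcal/mol.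

Each of the two bonds also has a mark of its own on the path. For the new bond, Br3-C4 reaches half of its change at 55% of the stretch of the path in which the bonds change. For the old bond, C4-Br6 reaches half of its change at 45% of that stretch.

Beyond the saddle point the same two distances are the ones to watch, now close to the product end, where Br3 is the bromine attached to the methylene carbon and Br6 is the one that goes off with the charge. What remains to be read is how long each contact is there, what bond order it has, and what the energy is at that place. On the computed path, at 95% of the stretch of the path in which the bonds change the electronic energy at B3LYP-D3(BJ)/ma-def2-SVP (with p functions on hydrogen) in a conductor-like polarizable continuum model of acetonitrile is 4.0 kcal/mol above the complex of the two partners, with Br3-C4 at 2.08 Å (bond order 0.87), C4-Br6 at 2.97 Å (0.07).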